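For the step `C/[CH:8]=[CH:4]/[CH:2]=[CH2:5].C/[N:3]=[CH:9]/C1OCCO1>>C[C@H:8]1[CH:4]=[CH:2][CH2:5][N:3](C)[C@H:9]1C1OCCO1`, how high is the barrier at each level of theory, and how far does each number lie from the one at the level of the geometry?

C8-C9 and C5-N3 are the two bonds to be made; they join the two ends of the diene `[CH2:5]=[CH:2]/[CH:4]=[CH:8]/C` to the carbon and the nitrogen of `C/[N:3]=[CH:9]/C1OCCO1`. No bond is lost outright. C8-C4 drops to a single bond, C2-C5 drops to a single bond and C9-N3 drops to a single bond, while C4-C2 rises to a double bond. C8 and N3 each keep their methyl group, C9 keeps its five-membered ring with two oxygen atoms, and all three atoms end up in a new six-membered ring. As drawn, from left to right, this step is a hetero-Diels-Alder reaction of a diene with a heterodienophile.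

The saddle point and the minima on both sides were optimised at B3LYP-D3(BJ)/def2-SVP, and every other level is a single point on those geometries. At the saddle point the reacting atoms form a ring of six atoms, and its shape is endo. The single points use B3LYP-D3(BJ)/def2-TZVP, PBE0-D3(BJ)/def2-SVP and PBE0-D3(BJ)/def2-TZVP, taken in that order: first the remaining basis set of one functional, then the other functional with each basis set. What barrier does each level give? And what reaction energy?

Energies are given in electronic energy at B3LYP-D3(BJ)/def2-SVP in the gas phase and a barrier is counted from the separated molecules, unless something else is named. The starting figure from the calculation is a barrier that comes to 18.9 kcal/mol above the separated molecules, in electronic energy at B3LYP-D3(BJ)/def2-SVP in the gas phase. The first single point returns a barrier that comes to 24.9 kcal/mol above the separated molecules, in electronic energy at B3LYP-D3(BJ)/def2-TZVP//B3LYP-D3(BJ)/def2-SVP in the gas phase. The second returns a barrier that comes to 17.3 kcal/mol above the separated molecules, in electronic energy at PBE0-D3(BJ)/def2-SVP//B3LYP-D3(BJ)/def2-SVP in the gas phase. The third returns a barrier that comes to 22.0 kcal/mol above the separated molecules, in electronic energy at PBE0-D3(BJ)/def2-TZVP//B3LYP-D3(BJ)/def2-SVP in the gas phase.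

Now the reaction energies, in the same order. The calculation starts from a reaction energy that comes to -33.2 kcal/mol between the separate, relaxed molecules of the two sides, in electronic energy at B3LYP-D3(BJ)/def2-SVP in the gas phase. The first single point has a reaction energy that comes to -23.1 kcal/mol between the separate, relaxed molecules of the two sides, in electronic energy at B3LYP-D3(BJ)/def2-TZVP//B3LYP-D3(BJ)/def2-SVP in the gas phase. The second has a reaction energy that comes to -42.5 kcal/mol between the separate, relaxed molecules of the two sides, in electronic energy at PBE0-D3(BJ)/def2-SVP//B3LYP-D3(BJ)/def2-SVP in the gas phase. The third has a reaction energy that comes to -34.2 kcal/mol between the separate, relaxed molecules of the two sides, in electronic energy at PBE0-D3(BJ)/def2-TZVP//B3LYP-D3(BJ)/def2-SVP in the gas phase.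

How far does the barrier at each single point lie from the barrier at the level of the geometry? For the first single point, going from B3LYP-D3(BJ)/def2-SVP to B3LYP-D3(BJ)/def2-TZVP//B3LYP-D3(BJ)/def2-SVP, in electronic energy in the gas phase, raises the barrier, counted from the separated molecules, by 6.0 kcal/mol. For the second, going from B3LYP-D3(BJ)/def2-SVP to PBE0-D3(BJ)/def2-SVP//B3LYP-D3(BJ)/def2-SVP, in electronic energy in the gas phase, lowers the barrier, counted from the separated molecules, by 1.6 kcal/mol. For the third, going from B3LYP-D3(BJ)/def2-SVP to PBE0-D3(BJ)/def2-TZVP//B3LYP-D3(BJ)/def2-SVP, in electronic energy in the gas phase, raises the barrier, counted from the separated molecules, by 3.1 kcal/mol.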